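Start with the ring of five atoms in which the bonds change, and take it from the reaction as drawn: `Fc1cccc([N:7]=[N+:9]=[N-:8])c1.C/[CH:1]=[CH:3]/C=O>>C[C@H:1]1[N:7](c2cccc(F)c2)[N:9]=[N:8][C@@H:3]1C=O`. The step drawn here, read from left to right, is a 1,3-dipolar cycloaddition of an azide to an alkene.

What do you have on the left? Two molecules. One is an aryl azide: a benzene ring with a fluorine on it and, meta to that fluorine, a chain of three nitrogens attached through N7. N9 is the middle atom of the chain, with a formal plus charge, and N8 is its free end, with a formal minus charge. The other molecule is crotonaldehyde, a chain of four carbons. Its double bond is C1-C3, C1 carries a methyl group, C3 carries an aldehyde group, and these two groups stand trans across that double bond.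

What do you have on the right? One molecule, a triazoline with the fluorophenyl group on N7 and no formal charges. Which bonds are new? Two bonds form, N7-C1 and N8-C3. So the nitrogen bearing the aryl group is joined to the carbon bearing the methyl group, and the free end of the azide is joined to the carbon bearing the aldehyde group. Which bonds are gone? None breaks outright. N7-N9 drops to a single bond, and C1-C3 drops to a single bond. C1 and C3 are stereocentres in the product, and as drawn the methyl and aldehyde groups are trans on the ring.

In this class two molecules become one; energies, geometries and harmonic frequencies alike come from B3LYP-D3(BJ)/def2-SVP, gas phase; the two reaction energies told here are taken between the separate, relaxed molecules of the two sides, as the product side's energy less the reactant side's. A correction of +3.8 kcal/mol leads from this step's reaction energy of -23.5 kcal/mol in electronic energy to -19.7 kcal/mol with zero-point energy. The correction is a change in zero-point energy, the energy that every vibration keeps even at absolute zero: where two molecules join, part of their translation and rotation turns into new vibrations, which add to the product side's zero-point energy. Class aside, over 22,029 computed steps in which two molecules become one, none larger than 28 non-hydrogen atoms, the corrections centre on a median of +4.5 kcal/mol, with four in five between +3.4 kcal/mol and +5.6 kcal/mol; where no class is known, add 4.5 kcal/mol to the electronic reaction energy and keep a margin of 1.1 kcal/mol. That count is mostly of cycloadditions, though, and a whole class of any kind can lie outside its margin. +4.0 kcal/mol is the median correction of 636 counted steps of this one class; four in five of them lie from +3.6 kcal/mol to +4.5 kcal/mol; the step told here stands inside that range. With the class known, add 4.0 kcal/mol to a further step's electronic reaction energy to get the one with zero-point energy, with a margin of 0.5 kcal/mol, that range's farthest reach from its median; such a margin covers the correction alone and says nothing of how accurate either reaction energy is. For this step the count of molecules alone leads to -19.0 kcal/mol, the calculation to -19.7 kcal/mol: a gap of 0.7 kcal/mol, inside the count's margin of 1.1 kcal/mol. The class's rule on this step: -23.5 kcal/mol plus 4.0 kcal/mol gives -19.5 kcal/mol, 0.2 kcal/mol from the computed -19.7 kcal/mol, inside the class's margin of 0.5 kcal/mol; here the class's rule comes nearer.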